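`[H]/N=C/[C:1](N)([C-:7]=[NH2+:6])/[CH:2]=N/[H]`

Bonds that change in the skeleton: C7-C2 forms and C1-C2 breaks. That is the whole skeleton change, and both bonds share C2, so the imine-bearing carbon C2 walks from C1 over to its neighbour C7.

The starting structure is `[H]/N=C/[C:1](N)([C-:7]=[NH2+:6])/[CH:2]=N/[H]`. C1 carries four substituents: an amino group, two imine arms (one of them through C2) and C7. C7 is drawn with a negative formal charge and a double bond to N6, which is drawn with the positive charge. The end structure is `[H]/N=C/[C:1](N)=[C:7](/[CH:2]=N/[H])[NH2:6]`. There the formal charges are gone, N6 is a plain amino nitrogen, and C2 sits on C7. In the drawings C7-N6 drops to a single bond, and C7-C1 rises to a double bond. Whole step for later reference: `[H]/N=C/[C:1](N)([C-:7]=[NH2+:6])/[CH:2]=N/[H]>>[H]/N=C/[C:1](N)=[C:7](/[CH:2]=N/[H])[NH2:6]`.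

At the saddle point the reacting atoms C1, C2 and C7 form a ring of three atoms, which is simply the migrating carbon held between its old and its new partner.

Questions for myself. How high is the climb for this shift? How much energy comes out between the two minima? And how does the barrier move when the same stationary points are re-evaluated at other levels?

Convention for these notes: energies are given in electronic energy at B3LYP-D3(BJ)/def2-SVP in the gas phase, unless something else is named, and a barrier is counted from the minimum at the reactant end of the path.

For the climb the calculation gives a barrier in electronic energy above the minimum at the reactant end of the path at B3LYP-D3(BJ)/def2-SVP in the gas phase that comes to 17.8 kcal/mol. For the other end of the path it gives a reaction energy in electronic energy between the minima at the two ends of the path at B3LYP-D3(BJ)/def2-SVP in the gas phase that comes to -54.1 kcal/mol.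

Next, the same method with the dispersion term taken off. Here the calculation gives a barrier in electronic energy above the minimum at the reactant end of the path at B3LYP/def2-SVP//B3LYP-D3(BJ)/def2-SVP in the gas phase that comes to 16.9 kcal/mol, next to a reaction energy in electronic energy between the minima at the two ends of the path at B3LYP/def2-SVP//B3LYP-D3(BJ)/def2-SVP in the gas phase that comes to -55.3 kcal/mol. On the correction itself: at B3LYP-D3(BJ)/def2-SVP, in electronic energy, the D3(BJ) dispersion term moves the barrier, counted from the minimum at the reactant end of the path, by 0.9 kcal/mol, which counts as about the same.

Then the two triple-zeta single points, one name at a time. The calculation gives a barrier in electronic energy above the minimum at the reactant end of the path at M06-2X/def2-TZVP//B3LYP-D3(BJ)/def2-SVP in the gas phase that comes to 19.2 kcal/mol, and beside it a reaction energy in electronic energy between the minima at the two ends of the path at M06-2X/def2-TZVP//B3LYP-D3(BJ)/def2-SVP in the gas phase that comes to -49.6 kcal/mol. Against the geometry's own level, in electronic energy in the gas phase, the change from B3LYP-D3(BJ)/def2-SVP to M06-2X/def2-TZVP//B3LYP-D3(BJ)/def2-SVP raises the barrier, counted from the minimum at the reactant end of the path, by 1.4 kcal/mol.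

The remaining level comes out with a barrier in electronic energy above the minimum at the reactant end of the path at ωB97M-V/def2-TZVP//B3LYP-D3(BJ)/def2-SVP in the gas phase that comes to 21.4 kcal/mol, along with a reaction energy in electronic energy between the minima at the two ends of the path at ωB97M-V/def2-TZVP//B3LYP-D3(BJ)/def2-SVP in the gas phase that comes to -46.5 kcal/mol. Set against the starting value, in electronic energy in the gas phase, the change from B3LYP-D3(BJ)/def2-SVP to ωB97M-V/def2-TZVP//B3LYP-D3(BJ)/def2-SVP raises the barrier, counted from the minimum at the reactant end of the path, by 3.6 kcal/mol.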